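`C1CC[C:1]([CH:7]=[O:2])=[C:6]([CH3:8])C1>>C1CC/[C:1](=[CH:7]/[OH:2])[C:6](=[CH2:8])C1`

`CC[C:7](=[O:2])[C:1]1=[C:6]([CH3:8])CCCC1>>CC/[C:7]([OH:2])=[C:1]1\CCCC[C:6]1=[CH2:8]`

As drawn, from left to right, either reaction is a [1,5] sigmatropic shift of hydrogen from a methyl group, cis to the carbonyl group, to the oxygen of an enone or enal, giving a dienol.

In the hydrogen member and the ethyl member alike, the starting molecule is built on a six-membered carbon ring with one double bond in it. The two carbons of that double bond are C6 and C1. C6 carries a methyl group, C8, and C1 carries a carbonyl group, C7 double-bonded to O2. The travelling hydrogen, H8, starts on C8. In both reactions the H8-C8 bond breaks and the H8-O2 bond forms, in the same step. Along the chain, C8-C6 rises to a double bond, C6-C1 drops to a single bond, C1-C7 rises to a double bond, and C7-O2 drops to a single bond.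

The one change between the two lies on C7. In the hydrogen member C7 carries a hydrogen atom, giving an aldehyde; in the ethyl member it carries an ethyl group, giving a ketone. That group is bonded directly to C7, the neighbour of O2, the atom that takes up H8. Each product has a hydroxyl group, O2 with the former H8, on C7, a double bond from C7 to the ring carbon C1, and a methylene end, C8, double-bonded to C6 outside the ring.

For either member a barrier is the height above the reactant at its lowest located minimum; a gap is called only where it is larger than 1.0 kcal/mol; each structure is the one optimised in the gas phase, with the solvent model added by a single-point calculation; all barriers here are electronic energies from one level, B3LYP-D3(BJ)/def2-SVP.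

The hydrogen member comes to a barrier of 30.2 kcal/mol in the gas phase, the ethyl member to one of 28.2 kcal/mol, a gap of 2.0 kcal/mol with the ethyl member as the lower.

The hydrogen member's barrier stands at 32.1 kcal/mol and the ethyl member's at 29.3 kcal/mol in a conductor-like polarizable continuum model of acetonitrile: the ethyl member has the lower barrier, by 2.8 kcal/mol.

Going from the gas phase to the conductor-like model of acetonitrile, the barrier of the hydrogen member moves by +1.9 kcal/mol, that of the ethyl member by +1.1 kcal/mol: the gap (the ethyl member's barrier less the hydrogen member's) goes from -2.0 kcal/mol to -2.8 kcal/mol and so moves by 0.8 kcal/mol.

Among 199 counted pairs that 138 reactions of the class form, a gap moves by 0.2 kcal/mol in the median where a barrier moves by 1.2 kcal/mol (sizes alone), and by 0.5 kcal/mol or less in eight pairs of ten; taken over the 77 pairs whose gap is called in the gas phase: the same order in the conductor-like model of acetonitrile in 65, the other order in none, too close to call in 12; this pair is among those counted.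

As for a further pair of this class, the estimate of the gap in the conductor-like model of acetonitrile is the gap in the gas phase, to within 0.5 kcal/mol in eight cases of ten; a barrier by itself moves by 1.2 kcal/mol in the median, at least twice as far as a gap (0.2 kcal/mol); these numbers leave aside how near the continuum model comes to the truth.

The gap of this pair moves by 0.8 kcal/mol, which lies beyond the 0.5 kcal/mol that covers eight cases of ten; the ethyl member has the lower barrier in the gas phase and in the conductor-like model of acetonitrile alike: the order holds.

How often such an estimate holds was counted on some computed cases of the class; for further cases it may hold less often.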